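`O=c1o[cH:9][cH:7][cH:5][cH:6]1.Cc1ccc([CH:1]=[CH2:4])cc1>>Cc1ccc([C@H:1]2[C@@H:6]3C(=O)O[C@@H:9]([CH:7]=[CH:5]3)[CH2:4]2)cc1`

`O=c1o[cH:9][cH:7][cH:5][cH:6]1.CN(C)C(=O)[CH:1]=[CH2:4]>>CN(C)C(=O)[C@H:1]1[C@@H:6]2C(=O)O[C@@H:9]([CH:7]=[CH:5]2)[CH2:4]1`

Each of the two reactions drawn here, read from left to right, is a Diels-Alder reaction of a 2-pyrone with an alkene.

Both reactions start from one and the same pyrone, a six-membered ring of five carbons and one oxygen, with a carbonyl carbon next to the ring oxygen. Walking round from the ring oxygen, the carbons run C9, C7, C5, C6, and C6 is joined back to the carbonyl carbon. Those four carbons C9, C7, C5 and C6 are the diene, with C6 and C9 as its ends. Each partner is an alkene, C1-C4, in which C4 is a methylene end. The changes in bonding are shared by both reactions: C6-C1 forms, C9-C4 forms, and no bond breaks as drawn. C1-C4, C6-C5 and C7-C9 each drop to a single bond, and C5-C7 rises to a double bond.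

The one thing changed is the group on C1. In the 4-methylphenyl member it is a benzene ring with a methyl group at the position opposite the alkene. In the dimethylcarbamoyl member it is a carbonyl group bound to C1 through its carbon, with a nitrogen on that carbon carrying two methyl groups. Either way, the group stands directly on an atom that takes a new bond. Each product holds a new six-membered carbon ring. The ester link of the pyrone stays in place and bridges C6 and C9 across that ring.

The barriers are given at B3LYP-D3(BJ)/def2-SVP, in the gas phase, all of them; no lower barrier is named where the two lie within 1.0 kcal/mol; for either member a barrier is the height above the separated molecules; both kinds of energy are computed on one set of geometries, optimised at B3LYP-D3(BJ)/def2-SVP, with the harmonic frequencies from there; a free energy here means 298.15 K and an ideal gas at 1 atm for every molecule; the free energy, unlike the electronic energy, counts that two separate molecules give up free motion to reach one saddle point.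

In electronic energy the barrier is 13.3 kcal/mol for the 4-methylphenyl member and 9.5 kcal/mol for the dimethylcarbamoyl member; the gap is 3.8 kcal/mol, and the lower barrier is the dimethylcarbamoyl member's.

The barriers in free energy are 28.2 kcal/mol for the 4-methylphenyl member and 25.4 kcal/mol for the dimethylcarbamoyl member: the dimethylcarbamoyl member has the lower barrier, by 2.8 kcal/mol.

The barriers move by +14.9 kcal/mol for the 4-methylphenyl member and by +15.9 kcal/mol for the dimethylcarbamoyl member between electronic energy and free energy; the gap between the two, counted as the dimethylcarbamoyl member's barrier less the 4-methylphenyl member's, changes from -3.8 kcal/mol to -2.8 kcal/mol, by 1.0 kcal/mol.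

Over 178 counted pairs, made of 125 reactions of this class, 15.0 kcal/mol is the median size of a barrier's move and 0.4 kcal/mol that of a gap's; eight of ten gaps move by 0.7 kcal/mol or less; the order that is called in electronic energy, in 128 pairs, stands in free energy in 116, is turned round in 1 and is too close to call in 11; this pair is among those counted.

Should a further pair of this class come up, what the gap is in electronic energy serves as the estimate in free energy, and eight of ten stay within 0.7 kcal/mol of that; against a gap's 0.4 kcal/mol, a barrier's own median move is 15.0 kcal/mol: twice as much or more; how true the harmonic treatment is lies outside these numbers.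

The gap of this pair moves by 1.0 kcal/mol, which lies beyond the 0.7 kcal/mol that covers eight cases of ten; the order of the two holds, with the dimethylcarbamoyl member the lower in electronic energy as in free energy.

How often such an estimate holds was counted on some computed cases of the class; for further cases it may hold less often.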